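Student: In `COC(=O)[C:3]1=[C:5](c2cccc(F)c2)[CH2:9][S:4](=O)(=O)[CH2:1]1>>COC(=O)[C:3]([C:5](c1cccc(F)c1)=[CH2:9])=[CH2:1].O=[S:4]=O`, which bonds have to be made and broken, and how high is the barrier of this step?

Tutor: Two bonds have to break, C9-S4 and C1-S4, and three carbon-carbon bonds change their order: C9-C5, C3-C1 and C5-C3. As drawn, from left to right, this step is a cheletropic loss of sulfur dioxide from a 3-sulfolene to a diene.

Let us walk through the reactant. Its ring has five members, which run S4, C1, C3, C5, C9 and back to S4. S4 carries two doubly bonded oxygen atoms and is held in the ring by its bonds to the two methylene carbons, C1 and C9. C3 and C5 share the one carbon-carbon double bond of the ring. C3 bears the methyl ester group, attached through its carbonyl carbon. C5 bears a phenyl ring with one fluorine, placed meta to the bond to C5. C1 and C9 bear two hydrogens each and nothing else.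

Now the changes. C9-S4 breaks, and C1-S4 breaks in the same step. C9-C5 rises to a double bond, C3-C1 rises to a double bond, and C5-C3 drops to a single bond. No bond forms between atoms that were unbonded in the reactant: these three carbon-carbon bonds all join atoms that were already neighbours in the ring. None of the bonds to the ester group or to the fluorophenyl ring is among those that change. The ring is gone, and two molecules stand in its place: an open-chain diene with C1 and C9 as its methylene ends, and sulfur dioxide, in which S4 keeps its two oxygen atoms and bears no carbon.

Gas phase, electronic energies, barriers from the reactant at its lowest located minimum; the geometries come from B3LYP-D3(BJ)/def2-SVP. This step's barrier reads 19.7 kcal/mol at B3LYP-D3(BJ)/def2-SVP and 25.6 kcal/mol at B3LYP-D3(BJ)/def2-TZVP, a move by +5.9 kcal/mol. In its class, 477 steps computed alike, the same change comes to +5.2 kcal/mol in the median and to between +3.7 kcal/mol and +6.3 kcal/mol in eight of ten: this step lies inside that span. Add the class's median to a barrier at B3LYP-D3(BJ)/def2-SVP: in eight of ten or more of these steps the sum lay within 1.5 kcal/mol of the barrier at B3LYP-D3(BJ)/def2-TZVP; on a next step of the class allow for as much. Held against this step: the sum, 24.9 kcal/mol, lies 0.7 kcal/mol from the barrier at B3LYP-D3(BJ)/def2-TZVP, 25.6 kcal/mol: inside the allowance. This step's barrier is better taken from ωB97M-V/def2-TZVP, which on the same geometries gives 33.3 kcal/mol.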